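Student: Which of these two molecules gives electrons to the other, and how high is the climb when they meet?

Tutor: Let us start with the frontier orbitals of the two molecules, and keep the drawn reaction in view while we do it: `COC[C:7]#[N+:9][S-:3].FC(F)(F)Oc1ccc([C:2]#[N:1])cc1>>COC[c:7]1[n:9][s:3][c:2](-c2ccc(OC(F)(F)F)cc2)[n:1]1`. Partner A is `COC[C:7]#[N+:9][S-:3]`, which bears S3, C7 and N9, and partner B is `[N:1]#[C:2]c1ccc(OC(F)(F)F)cc1`, which bears N1 and C2. The calculation places the HOMO of partner A at -5.9 eV at B3LYP-D3(BJ)/def2-SVP and the LUMO of partner A at -0.8 eV at B3LYP-D3(BJ)/def2-SVP. For partner B it has the HOMO of partner B at -7.4 eV at B3LYP-D3(BJ)/def2-SVP and the LUMO of partner B at -1.8 eV at B3LYP-D3(BJ)/def2-SVP. A flow of electrons pairs a filled orbital on one molecule with an empty orbital on the other. Which pairing has the narrower gap? The gap from the HOMO of partner A to the LUMO of partner B at B3LYP-D3(BJ)/def2-SVP, 4.1 eV, is smaller than the gap from the HOMO of partner B to the LUMO of partner A at B3LYP-D3(BJ)/def2-SVP, 6.6 eV. Keep that in mind; whether charge moves that way is a question for the saddle point.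

Now the structures. In partner A, C7 carries a methoxymethyl group and is triply bonded to N9, which holds S3 at its other end. In partner B, C2 is triply bonded to N1 and carries a benzene ring with a trifluoromethoxy group opposite it. Two bonds have to form, C7-N1 and S3-C2, and no bond breaks. The product has a five-membered ring of two carbons, two nitrogens and one sulfur. The step drawn here, read from left to right, is a 1,3-dipolar cycloaddition of a nitrile sulfide to a cyano group.

How far has each new bond come at the saddle point, and what has become of the two triple bonds? The optimised structure has C7-N1 at 2.07 Å and S3-C2 at 2.65 Å at the transition state. At the other end, the ring shows C7-N1 at 1.37 Å at the product end of the path and S3-C2 at 1.75 Å. To say how far a bond has come, we need bond orders. The bond orders are of Wiberg's kind, in the IAO basis and the charges are IAO charges, at B3LYP-D3(BJ)/def2-SVP. The new bonds carry a C7-N1 bond order of 0.29 at the transition state and an S3-C2 bond order of 0.25. At the transition state, C7-N1 and S3-C2 are about equally far along. On average the two forming bonds stand at 22% of their change in bond order at the transition state, and the saddle point is early. Of the drawn triple bonds, the saddle point has a C7-N9 bond order of 2.23 at the transition state and an N1-C2 bond order of 2.54.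

Back to your question: which way has charge gone? Partner A has given up 0.07 e of charge at the transition state, and partner B has taken up 0.07 e of charge at the transition state. Is there an intermediate on the way? The path runs in one stage.

Now the climb. Energies are given in enthalpy at ωB97M-V/def2-TZVP//B3LYP-D3(BJ)/def2-SVP in the gas phase and a barrier is counted from the separated molecules, unless something else is named. The calculation gives a 6.9 kcal/mol barrier at ωB97M-V/def2-TZVP//B3LYP-D3(BJ)/def2-SVP in the gas phase, in enthalpy, above the separated molecules. What does it cost to bend each molecule into its shape at the saddle point? The electronic distortion energy of partner B at B3LYP-D3(BJ)/def2-SVP in the gas phase, 6.9 kcal/mol, is smaller than that of partner A, 15.4 kcal/mol. The 15.4 kcal/mol of electronic energy to distort partner A, the 6.9 kcal/mol of electronic energy to distort partner B and the electronic interaction energy of -19.8 kcal/mol between them add up to the barrier of 2.5 kcal/mol in electronic energy above the separated molecules at B3LYP-D3(BJ)/def2-SVP in the gas phase. And where does the step end? It ends with a -56.1 kcal/mol reaction energy at ωB97M-V/def2-TZVP//B3LYP-D3(BJ)/def2-SVP in the gas phase, in enthalpy, between the separate, relaxed molecules of the two sides.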